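Which of the two ring bonds of this four-membered ketone gives way first on the road to two separate molecules?

The step as drawn is `CC[C:6]1(CC)[CH2:1][C:8](=O)[CH2:7]1>>CC[C:6](CC)=[CH2:7].O=[C:8]=[CH2:1]`.

The step drawn here, read from left to right, is a [2+2] cycloreversion of a cyclobutanone to a ketene and an alkene.

Which bonds have to change? The ring runs C1, C6, C7, C8 and back to C1. C8 carries the carbonyl oxygen, C6 carries two ethyl groups, and C1 and C7 are methylene carbons between them. Two ring bonds must break, C1-C6 and C7-C8. C1 and C8 leave as the ketene, and C6 and C7 leave as the alkene. In the drawn products C1-C8 rises to a double bond, and C6-C7 rises to a double bond as well. The two breaking bonds differ in what they join: C1-C6 ends at the carbon with the ethyl groups, C7-C8 at the carbonyl carbon.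

Does the path stop at an intermediate on the way? The path runs in two stages through a single transition state, with no minimum between them.

Which of C1-C6 and C7-C8 moves first, then? The bond orders are of Wiberg's kind, in the IAO basis and the charges are IAO charges, at B3LYP-D3(BJ)/def2-SVP. Along the path C1-C6 changes before C7-C8.

How far apart are the atoms at the saddle point? The ring begins with a C1-C6 distance of 1.57 Å at the reactant end of the path and a C7-C8 distance of 1.53 Å. The optimised saddle point has 2.65 Å for C1-C6 and 1.68 Å for C7-C8 at the transition state.

How far has each bond come in electronic terms? C1-C6 has made 73% of its change in bond order, and C7-C8 has made 28% of its change in bond order. Where do the two bonds of the products stand at this point? The same structure carries a C1-C8 bond order of 1.43 at the transition state and a C6-C7 bond order of 1.21.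

Where between reactant and products does this structure lie? On average the two breaking bonds stand at 50% of their change in bond order. This is a central transition state.

What happens to the charge at the two ends of C1-C6? The ring begins with C1 with a charge of -0.32 e at the reactant end of the path and C6 with a charge of 0.05 e. The saddle point has C1 with a charge of -0.42 e at the transition state and C6 with a charge of 0.17 e.

How high is the climb, and where does the step end? Unless something else is named, an energy here is an electronic energy at ωB97M-V/def2-TZVP on geometries from B3LYP-D3(BJ)/def2-SVP in the gas phase, and a barrier is counted from the reactant at its lowest located minimum. The calculation gives a barrier of 49.9 kcal/mol at ωB97M-V/def2-TZVP//B3LYP-D3(BJ)/def2-SVP in the gas phase, in electronic energy, above the reactant at its lowest located minimum. The step closes with a reaction energy of 26.6 kcal/mol at ωB97M-V/def2-TZVP//B3LYP-D3(BJ)/def2-SVP in the gas phase, in electronic energy, between the separate, relaxed molecules of the two sides.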